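`Fc1ccc([N:1]=[N+:5]=[N-:6])cc1.CC(=O)O[CH:4]=[CH2:8]`

We begin with the ring of five atoms in which the bonds change: N1, N5 and N6 from one molecule, C4 and C8 from the other. Let us put the two molecules on the board. The azide is `Fc1ccc([N:1]=[N+:5]=[N-:6])cc1`: N1 carries the fluorophenyl ring, N5 bears the formal positive charge, and N6 is the terminal nitrogen with the formal negative charge. The alkene is `CC(=O)O[CH:4]=[CH2:8]`: C4 carries the ester oxygen, and C8 is a methylene end.

Two ends meet two ends, and that can happen in two ways. Here is one of them: `Fc1ccc([N:1]=[N+:5]=[N-:6])cc1.CC(=O)O[CH:4]=[CH2:8]>>CC(=O)O[C@H:4]1[N:6]=[N:5][N:1](c2ccc(F)cc2)[CH2:8]1`. N1-C8 forms and N6-C4 forms. We call this the substituted carbon at terminal nitrogen path, and it ends in the ring `CC(=O)O[C@@H]1CN(c2ccc(F)cc2)N=N1`, where the fluorophenyl nitrogen is joined to the methylene carbon.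

Now we swap the ends of the alkene: `Fc1ccc([N:1]=[N+:5]=[N-:6])cc1.CC(=O)O[CH:4]=[CH2:8]>>CC(=O)O[C@@H:4]1[N:1](c2ccc(F)cc2)[N:5]=[N:6][CH2:8]1`. N1-C4 forms and N6-C8 forms. This is the substituted carbon at substituted nitrogen path, and it ends in the ring `CC(=O)O[C@H:4]1[CH2:8][N:6]=[N:5][N:1]1c1ccc(F)cc1`, where C4 carries the ester oxygen and is also joined to the fluorophenyl nitrogen. On either path, the carbon-carbon double bond of the alkene drops to a single bond, N1-N5 drops to a single bond, and the formal charges of the azide are gone from the drawn product.

One definition goes in the corner of the board: by bond order is meant the Wiberg bond order in the IAO basis, at B3LYP-D3(BJ)/def2-SVP. Now we can write down what is open. At each transition state, how long are the two new bonds, and how far has each one come? How high does each path's barrier stand? And what do the two products look like in energy?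

We take the substituted carbon at terminal nitrogen path and look at its two new bonds. Do they stand at equal lengths at the transition state? N1-C8 at the transition state of the substituted carbon at terminal nitrogen path, 2.12 Å, and N6-C4, 2.13 Å, are about the same. How far has each one come in bond order? N1-C8 stands at 35% of its change in bond order at the transition state of the substituted carbon at terminal nitrogen path, and N6-C4 stands at 36% of its change in bond order.

We turn to the other path and put the same two questions to its new bonds. N6-C8 at the transition state of the substituted carbon at substituted nitrogen path, 2.07 Å, is shorter than N1-C4, 2.20 Å. As for bond order, N1-C4 stands at 29% of its change in bond order at the transition state of the substituted carbon at substituted nitrogen path, and N6-C8 stands at 41% of its change in bond order.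

Where does each saddle point sit along its path? The transition state is early in both paths.

With both structures on the board, we come to energies, and we agree on how to count them: unless something else is named, an energy here is an electronic energy at ωB97M-V/def2-TZVP on geometries from B3LYP-D3(BJ)/def2-SVP in the gas phase and a barrier is counted from the separated molecules. How high is each barrier? In the calculation, from the substituted carbon at terminal nitrogen path to the substituted carbon at substituted nitrogen path the barrier in electronic energy above the separated molecules at ωB97M-V/def2-TZVP//B3LYP-D3(BJ)/def2-SVP in the gas phase goes down by 4.6 kcal/mol, from 21.4 kcal/mol to 16.8 kcal/mol. That gives us the verdict on the fork: the substituted carbon at substituted nitrogen path is favoured over the substituted carbon at terminal nitrogen path, of the paths computed.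

Now we look past the transition states to the two rings we drew. For these two products, the reaction energy in electronic energy between the separate, relaxed molecules of the two sides at ωB97M-V/def2-TZVP//B3LYP-D3(BJ)/def2-SVP in the gas phase on the substituted carbon at substituted nitrogen path, -34.5 kcal/mol, is lower than that on the substituted carbon at terminal nitrogen path, -30.5 kcal/mol.

The geometries come with energies of their own, and we write those beside the others for comparison: the barrier in electronic energy above the separated molecules at B3LYP-D3(BJ)/def2-SVP in the gas phase on the substituted carbon at terminal nitrogen path, 15.3 kcal/mol, is higher than that on the substituted carbon at substituted nitrogen path, 10.5 kcal/mol.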